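Here is the step on the board: `CC[C:1]#[N+:9][CH2-:3].CC(=O)O[CH:5]=[CH2:4]>>CC[C:1]1=[N:9][CH2:3][C@@H:5](OC(C)=O)[CH2:4]1`. What sits on the reacting atoms? C1 carries an ethyl group and a triple bond to N9, which bears a formal positive charge. C3, bonded to N9, is a methylene end with a formal negative charge. In the other molecule, C5 bears the acetate oxygen and C4 is a plain methylene end of the double bond. As drawn, from left to right, this step is a 1,3-dipolar cycloaddition of a nitrile ylide to an alkene. Which bonds must change? C1-C4 and C3-C5 form, C1-N9 drops to a double bond, and C4-C5 drops to a single bond. The product drawn has a five-membered ring.

What would you expect from these structures alone? The forecaster reasoned that the nitrile ylide was among the most reactive partners of its kind. The forecaster pictured the filled orbital of the ylide meeting the empty orbital of the alkene. It reasoned that the ester oxygen would donate into the double bond and make the alkene a weaker partner. The forecaster judged that joining C3 to the oxygen-bearing C5 would be the less favoured pairing and should add to the barrier. The forecaster concluded that these costs would push the barrier up from the best cases, while the reactive ylide should keep it in check. For the whole step, the forecaster reasoned that two new carbon-carbon single bonds would replace one carbon-carbon pi bond and the weak, charge-separated system of the ylide. It expected the ylide to become a normal imine inside the ring. The forecaster therefore expected a negative reaction energy.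

Before any value, fix the convention: energies are given in electronic energy at ωB97M-V/def2-TZVP//B3LYP-D3(BJ)/def2-SVP in the gas phase and a barrier is counted from the separated molecules, unless something else is named. How high is the climb? The calculation gives a barrier that comes to 5.9 kcal/mol above the separated molecules, in electronic energy at ωB97M-V/def2-TZVP//B3LYP-D3(BJ)/def2-SVP in the gas phase. The blind forecast of 15.0 kcal/mol for the barrier in electronic energy above the separated molecules at ωB97M-V/def2-TZVP//B3LYP-D3(BJ)/def2-SVP in the gas phase came out 9.1 kcal/mol too high.

What happens if you keep the geometries and change the level? With the saddle point and the minima on both sides kept as optimised at B3LYP-D3(BJ)/def2-SVP, the barrier in electronic energy above the separated molecules in the gas phase comes to 3.1 kcal/mol at B3LYP-D3(BJ)/def2-SVP, 3.2 kcal/mol at PBE0-D3(BJ)/def2-TZVP, 5.8 kcal/mol at ωB97X-D/6-311+G(d,p), 5.4 kcal/mol at ωB97X-D/def2-SVP and 5.9 kcal/mol at ωB97M-V/def2-TZVP. How far does each level stand from the geometry's own? In electronic energy in the gas phase, the change from B3LYP-D3(BJ)/def2-SVP to PBE0-D3(BJ)/def2-TZVP//B3LYP-D3(BJ)/def2-SVP moves the barrier, counted from the separated molecules, by 0.1 kcal/mol: the two values count as about the same. Next, in electronic energy in the gas phase, the change from B3LYP-D3(BJ)/def2-SVP to ωB97X-D/6-311+G(d,p)//B3LYP-D3(BJ)/def2-SVP raises the barrier, counted from the separated molecules, by 2.7 kcal/mol. Then, in electronic energy in the gas phase, the change from B3LYP-D3(BJ)/def2-SVP to ωB97X-D/def2-SVP//B3LYP-D3(BJ)/def2-SVP raises the barrier, counted from the separated molecules, by 2.3 kcal/mol.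

And the medium? Going from the gas phase to a conductor-like polarizable continuum model of acetonitrile at B3LYP-D3(BJ)/def2-SVP, in electronic energy, raises the barrier, counted from the separated molecules, by 1.3 kcal/mol. Alongside that, going from the gas phase to the SMD (solvation model based on density) continuum model of acetonitrile at B3LYP-D3(BJ)/def2-SVP, in electronic energy, raises the barrier, counted from the separated molecules, by 1.2 kcal/mol. Now take a solvent of another kind: going from the gas phase to a conductor-like polarizable continuum model of toluene at B3LYP-D3(BJ)/def2-SVP, in electronic energy, moves the barrier, counted from the separated molecules, by 0.7 kcal/mol: the two values count as about the same. With the second model, going from the gas phase to the SMD (solvation model based on density) continuum model of toluene at B3LYP-D3(BJ)/def2-SVP, in electronic energy, moves the barrier, counted from the separated molecules, by 0.8 kcal/mol: the two values count as about the same.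

Where does the step lead? The path has a reaction energy that comes to -73.8 kcal/mol between the minima at the two ends of the path, in electronic energy at ωB97M-V/def2-TZVP//B3LYP-D3(BJ)/def2-SVP in the gas phase. It also has a reaction energy that comes to -64.5 kcal/mol between the minima at the two ends of the path, in electronic energy at B3LYP-D3(BJ)/def2-SVP in the gas phase. The step has a reaction energy that comes to -80.3 kcal/mol between the separate, relaxed molecules of the two sides, in electronic energy at ωB97M-V/def2-TZVP//B3LYP-D3(BJ)/def2-SVP in the gas phase. The blind forecast of -58.0 kcal/mol for the reaction energy in electronic energy between the separate, relaxed molecules of the two sides at ωB97M-V/def2-TZVP//B3LYP-D3(BJ)/def2-SVP in the gas phase came out 22.3 kcal/mol too high.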